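Note to self: read the drawing before touching any number. The step as drawn is `CC(C)/[CH:8]=[CH:3]/[CH2:2][N:4]=[N+:1]=[N-:9]>>CC(C)[C@@H:8]([CH:3]=[CH2:2])[N:9]=[N+:1]=[N-:4]`, and the groups come straight off it. On the left, C2 is a methylene that carries the azide through N4, and its other neighbour is C3, which is double-bonded to C8. C8 bears the isopropyl group and one hydrogen. Along the azide, N1 in the middle has the formal positive charge and the terminal N9 has the formal negative charge. On the right, C8 bears the isopropyl group, a hydrogen, the azide and a vinyl group made of C3 and C2, and C2 is a terminal methylene. Reading across the arrow, N9-C8 forms and N4-C2 breaks. C2-C3 rises to a double bond and C3-C8 drops to a single bond. The azide ends up on C8, attached through the nitrogen that was its free end.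

As drawn, from left to right, this step is a [3,3]-sigmatropic shift of an allylic azide (Winstein rearrangement).

What does "the barrier" of this one saddle point come to? How far does that number move with the kind of energy, and how far with the level on the same geometries? What do continuum media do to it? And where does the step end?

The convention goes down ahead of any number: barriers are counted from the reactant at its lowest located minimum; unless something else is named they are given in electronic energy, in the gas phase, at ωB97M-V/def2-TZVP//B3LYP-D3(BJ)/def2-SVP. For this saddle point the calculation has a barrier in electronic energy above the reactant at its lowest located minimum at ωB97M-V/def2-TZVP//B3LYP-D3(BJ)/def2-SVP in the gas phase that comes to 26.4 kcal/mol.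

Now the walk through the kinds of energy. With the zero-point term included, the step shows a barrier in electronic energy with zero-point energy above the reactant at its lowest located minimum at ωB97M-V/def2-TZVP//B3LYP-D3(BJ)/def2-SVP in the gas phase that comes to 25.3 kcal/mol. Enthalpy is next, with a barrier in enthalpy above the reactant at its lowest located minimum at ωB97M-V/def2-TZVP//B3LYP-D3(BJ)/def2-SVP in the gas phase that comes to 24.8 kcal/mol. Free energy comes after that, as a barrier in free energy (harmonic, 1 atm) above the reactant at its lowest located minimum at ωB97M-V/def2-TZVP//B3LYP-D3(BJ)/def2-SVP in the gas phase that comes to 27.0 kcal/mol. With the low modes treated after Grimme, the step has a barrier in free energy (low modes after Grimme, 1 atm) above the reactant at its lowest located minimum at ωB97M-V/def2-TZVP//B3LYP-D3(BJ)/def2-SVP in the gas phase that comes to 26.3 kcal/mol.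

The standard state of a dissolved species is the reference concentration at which its free energy is quoted, in place of the reference pressure of a gas. On that footing the harmonic treatment gives a barrier in free energy (harmonic, 1 M) above the reactant at its lowest located minimum at ωB97M-V/def2-TZVP//B3LYP-D3(BJ)/def2-SVP in the gas phase that comes to 27.0 kcal/mol.

Next, keep the geometries and change the level. The barrier in electronic energy above the reactant at its lowest located minimum in the gas phase, always with the saddle point and the minima on both sides as optimised at B3LYP-D3(BJ)/def2-SVP, comes to 23.9 kcal/mol at B3LYP-D3(BJ)/def2-SVP, 26.4 kcal/mol at M06-2X/6-311+G(d,p), 27.1 kcal/mol at PBE0-D3(BJ)/def2-SVP, 30.2 kcal/mol at ωB97X-D/def2-SVP and 26.4 kcal/mol at ωB97M-V/def2-TZVP.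

Last come the continuum media, one model for each of two solvents. To start, going from the gas phase to the SMD (solvation model based on density) continuum model of acetonitrile at B3LYP-D3(BJ)/def2-SVP, in electronic energy, lowers the barrier, counted from the reactant at its lowest located minimum, by 1.8 kcal/mol. For the other solvent, going from the gas phase to the SMD (solvation model based on density) continuum model of toluene at B3LYP-D3(BJ)/def2-SVP, in electronic energy, moves the barrier, counted from the reactant at its lowest located minimum, by 0.8 kcal/mol, which counts as about the same.

The step ends with a reaction energy in electronic energy between the minima at the two ends of the path at B3LYP-D3(BJ)/def2-SVP in the gas phase that comes to 0.0 kcal/mol. It also has a reaction energy in electronic energy between the minima at the two ends of the path at ωB97M-V/def2-TZVP//B3LYP-D3(BJ)/def2-SVP in the gas phase that comes to -0.5 kcal/mol.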